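Which bonds have to be made and broken in `O=c1o[c:5](-c2ccccc2)[cH:9][cH:8][cH:2]1.CS[C:6]#[CH:4]>>CS[C:6]1=[CH:4][C@@:5]2(c3ccccc3)OC(=O)[C@@H:2]1[CH:8]=[CH:9]2`, and how high is the barrier?

Start with the bonds that have to be made. Two new bonds form, C2-C6 and C5-C4, and each joins a ring carbon to an alkyne carbon. Nothing has to be broken outright: every bond of the reactants is still there in the product, at some bond order. The rest is a reshuffling of bond orders along the ring and in the alkyne.

Now read the partners. `O=c1[cH:2][cH:8][cH:9][c:5](-c2ccccc2)o1` is a six-membered lactone ring, with the carbonyl carbon bonded to C2 and the ring oxygen bonded to C5. The four carbons C2, C8, C9 and C5 make up the diene chain. C5 bears the phenyl group, and C2 bears a hydrogen. `[CH:4]#[C:6]SC` is a terminal alkyne: C6 carries the methylthio group and C4 carries a hydrogen.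

The labels pair C6 with C2, the ring carbon beside the carbonyl carbon, and C4 with C5, the ring carbon that holds the phenyl group. In the same step, C2-C8 drops to a single bond, C9-C5 drops to a single bond, and C8-C9 rises to a double bond. The triple bond C6-C4 ends up as a double bond.

That gives `CS[C:6]1=[CH:4][C@:5]2(c3ccccc3)[CH:9]=[CH:8][C@H:2]1C(=O)O2`. C5 now holds the ring oxygen, the phenyl group, C9 and C4, while C2 holds the carbonyl carbon, a hydrogen, C8 and C6. These two atoms are the bridgeheads of a bicyclic lactone with three two-atom bridges: C8 and C9, C6 and C4, and the carbonyl carbon with the ring oxygen.

Each number in a solvent rests on single points at the gas-phase geometries, in electronic energy at B3LYP-D3(BJ)/def2-SVP, and is set against the gas phase; the barrier is counted from the complex of the two partners; up to 0.5 kcal/mol counts as about the same. In the calculation, this step carries a barrier of 28.1 kcal/mol in the gas phase. Acetonitrile raises the barrier by 0.5 kcal/mol in the conductor-like model and raises it by 0.4 kcal/mol in SMD: both count as about the same as in the gas phase. Toluene raises the barrier by 0.2 kcal/mol in the conductor-like model and leaves it unchanged to the tenth of a kcal/mol in SMD: both count as about the same as in the gas phase. Between the two solvents in the conductor-like model the barrier differs by 0.3 kcal/mol, which counts as about the same. By charge is meant the IAO charge. The labelled atoms are the ring carbons C2, C8, C9 and C5 and the alkyne carbons C6 and C4; at them C2-C6 and C5-C4 form, while C8-C9, C2-C8, C9-C5 and C6-C4 change in bond order. The labelled atoms bear about as much charge, whatever its sign, at the transition state as at the reactant end of the path. Take 100 steps computed alike whose labelled atoms bear about as much charge, signs aside, at the transition state: acetonitrile in the conductor-like model lowers the barrier in 47 of them, leaves it about the same in 35 and raises it in 18; this step is among the 35 with about the same barrier; in SMD acetonitrile leaves this step's barrier about the same.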